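`O=[N+]([O-])c1cccc([C@H:4]2[CH:3]=[CH:1][CH2:9][S@:5](=O)[O:7]2)c1>>O=[N+]([O-])c1cccc(/[CH:4]=[CH:3]/[CH:1]=[CH2:9])c1.O=[S:5]=[O:7]`

`CC[C@H:4]1[CH:3]=[CH:1][CH2:9][S@:5](=O)[O:7]1>>CC/[CH:4]=[CH:3]/[CH:1]=[CH2:9].O=[S:5]=[O:7]`

Read from left to right, both reactions drawn here are of one class: each is a retro-hetero-Diels-Alder loss of sulfur dioxide from a sultine to a diene.

What stays the same in both the 3-nitrophenyl member and the ethyl member is the ring: six atoms, running C4, C3, C1, C9, S5, O7 and back to C4. C3 and C1 are joined by a carbon-carbon double bond, C9 is a methylene carbon bound to sulfur, and C4 is the ring carbon bound to oxygen. S5 carries one further oxygen, double-bonded and outside the ring.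

Two bonds break in each reaction, C9-S5 and C4-O7, and the ring opens into two molecules. C1-C3 drops to a single bond. C9-C1 rises to a double bond, and so does C3-C4. O7-S5 gains double-bond character, and S5 leaves with both its oxygens as sulfur dioxide. The other product is a diene with its double bonds at C3-C4 and C9-C1, and C9 is its unsubstituted methylene end.

The one change is the group on C4. The 3-nitrophenyl member has a phenyl ring there, with a nitro group at the meta position to C4. The ethyl member has a two-carbon chain there. Either group sits directly on C4, an atom of the breaking bond C4-O7, and its own bonds are drawn alike on both sides of the reaction. In the products the group is still on C4, at the diene end that is not C9.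

The numbers compared are electronic energies at B3LYP-D3(BJ)/def2-SVP; no lower barrier is named where the two lie within 1.0 kcal/mol; both media use one set of geometries, optimised in the gas phase; both members' barriers are counted from the reactant at its lowest located minimum.

In the gas phase the barrier is 15.9 kcal/mol for the 3-nitrophenyl member and 18.6 kcal/mol for the ethyl member; the 3-nitrophenyl member's is the lower by 2.7 kcal/mol.

In a conductor-like polarizable continuum model of toluene, the 3-nitrophenyl member has a barrier of 15.9 kcal/mol and the ethyl member one of 18.6 kcal/mol; the gap is 2.7 kcal/mol, and the lower barrier is the 3-nitrophenyl member's.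

Going from the gas phase to the conductor-like model of toluene, the barrier of the 3-nitrophenyl member moves by 0.0 kcal/mol, that of the ethyl member by 0.0 kcal/mol; the gap, the ethyl member's barrier less the 3-nitrophenyl member's, stays at +2.7 kcal/mol: unchanged to the tenth.

Over 289 counted pairs, made of 249 reactions of this class, the median size of a barrier's move is 0.3 kcal/mol, that of a gap's move 0.2 kcal/mol; 0.5 kcal/mol or less is the move of eight gaps in ten; where the gap is called in the gas phase, in 148 pairs, the order holds in the conductor-like model of toluene in 138, turns in none and is too close to call in 10; this pair is among those counted.

As for a further pair of this class, take the gap in the gas phase as the estimate of the gap in the conductor-like model of toluene, usually to within 0.5 kcal/mol; against a gap's 0.2 kcal/mol, a barrier's own median move is 0.3 kcal/mol: more, but not twice as much; the 0.5 kcal/mol comes from the spread of the gaps' moves and says nothing of the error of the continuum model.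

For this pair the gap's move is 0.0 kcal/mol: within the 0.5 kcal/mol that covers eight cases of ten; and the order stands: the lower barrier is the 3-nitrophenyl member's in the gas phase and in the conductor-like model of toluene.

How often such an estimate holds was counted on some computed cases of the class; for further cases it may hold less often.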